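In `C=[C:1]1[O:3][C:8](=O)[C@:4]1(C)C(=O)OCC>>C=[C:1]=[O:3].CCOC(=O)[C:4](C)=[C:8]=O`, what becomes of the bonds C4-C1 and C8-O3, and where does the barrier of this step stand within its class?

As drawn, from left to right, this step is a [2+2] cycloreversion of a 4-alkylidene beta-lactone to two ketenes. C4-C1 and C8-O3 are the two bonds that break, and no bond forms between atoms that were apart. C4-C8 rises to a double bond, and O3-C1 rises to a double bond. The reactant, `C=[C:1]1[O:3][C:8](=O)[C@:4]1(C)C(=O)OCC`, has a ring of four atoms: C1, O3, C8 and C4. C1 carries an exocyclic methylene group, C8 carries a carbonyl oxygen, and C4 is a stereocentre bearing a methyl group and an ethyl ester group. The ketene `C=[C:1]=[O:3]` takes C1 and O3, with C1 standing between the methylene carbon and O3. The ketene `CCOC(=O)[C:4](C)=[C:8]=O` takes C4 and C8, with C8 standing between C4 and its carbonyl oxygen, and C4 is no longer a stereocentre.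

Every structure stays as optimised in the gas phase; a solvent model changes the energy alone; every barrier here is an electronic energy at B3LYP-D3(BJ)/def2-SVP; every barrier is taken from the reactant at its lowest located minimum. This step's barrier stands at 47.2 kcal/mol in the gas phase and at 45.7 kcal/mol in a conductor-like polarizable continuum model of toluene: the change of medium shifts the barrier by -1.5 kcal/mol. Taking the 55 counted steps of the class together, a median shift of -2.5 kcal/mol is found, and a span of -3.6 kcal/mol to -1.5 kcal/mol for eight of ten; this step, itself counted, lies at the upper edge of that span. As for a further step of this class, the barrier in the conductor-like model of toluene is estimated as the one in the gas phase less 2.5 kcal/mol, in most cases within 1.1 kcal/mol, the span's greatest distance from the median; the margin takes up the spread of the shift: how near a continuum model comes to a real solvent is another matter. Taking this step as the case, 47.2 kcal/mol less 2.5 kcal/mol is 44.7 kcal/mol; the calculation in the conductor-like model of toluene gives 45.7 kcal/mol, so that 1.0 kcal/mol lies between the two, inside the margin; the barrier in the gas phase, left as it is, lies 1.5 kcal/mol from the value computed in the conductor-like model of toluene.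

How often such an estimate holds was counted on some computed cases of the class; for further cases it may hold less often.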